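`CC[N:3]=[N+:7]=[N-:6].COC(=O)CC[C:9]#[CH:2]>>CC[n:3]1[n:7][n:6][cH:2][c:9]1CCC(=O)OC`

`CC[N:3]=[N+:7]=[N-:6].COC(=O)OC[C:9]#[CH:2]>>CC[n:3]1[n:7][n:6][cH:2][c:9]1COC(=O)OC`

The two reactions shown share their class: either one, taken from left to right as drawn, is a 1,3-dipolar cycloaddition of an azide to an alkyne.

Both reactions start from the same azide, a chain of N3, N7 and N6 with an ethyl group on N3, a positive formal charge on N7 and a negative one on N6. Each partner is a terminal alkyne: C2 carries the hydrogen, and C9 carries the side chain. On the right-hand side of each reaction stands one molecule, a neutral ring of five atoms, running N3, N7, N6, C2, C9 and back to N3. The bonds that the right-hand side has and the left-hand side has not are N3-C9 and N6-C2, the same two in both reactions. The triple bond between C9 and C2 is gone, and those two atoms stay joined inside the ring. The formal charges on N7 and N6 are gone as well. The one change of group lies in the side chain. In the (methoxycarbonyl)methyl member, C9 bears a methylene carbon that carries the (methoxycarbonyl)methyl group. In the methoxycarbonyloxy member, the same methylene carbon carries the methoxycarbonyloxy group. On both sides of each reaction the changed group stands on that methylene carbon, and its attaching atom is two bonds from C9.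

What is compared throughout is the electronic reaction energy in the gas phase; the structures of reactants and products were optimised once, at B3LYP-D3(BJ)/def2-SVP, and both levels use them; lower means further towards the negative; at 1.0 kcal/mol or less apart, two reaction energies are too close to call; one definition serves both members: right-hand side less left-hand side, taken between the separate, relaxed molecules of the two sides.

At B3LYP-D3(BJ)/def2-SVP the (methoxycarbonyl)methyl member shows a reaction energy of -77.2 kcal/mol, the methoxycarbonyloxy member one of -79.4 kcal/mol; the two differ by 2.2 kcal/mol, with the methoxycarbonyloxy member the lower.

The (methoxycarbonyl)methyl member has a reaction energy of -76.5 kcal/mol at ωB97M-V/def2-TZVP, the methoxycarbonyloxy member one of -78.2 kcal/mol: the methoxycarbonyloxy member is lower in reaction energy by 1.7 kcal/mol.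

The methoxycarbonyloxy member's reaction energy less the (methoxycarbonyl)methyl member's equals the energy of an exchange on paper, in which the methoxycarbonyloxy member's reaction runs forwards and the (methoxycarbonyl)methyl member's backwards.

On going from B3LYP-D3(BJ)/def2-SVP to ωB97M-V/def2-TZVP the reaction energy of the (methoxycarbonyl)methyl member shifts by +0.7 kcal/mol, the one of the methoxycarbonyloxy member by +1.2 kcal/mol: the difference goes from -2.2 kcal/mol to -1.7 kcal/mol, a change of 0.5 kcal/mol.

The count for this class covers 697 pairs built from 504 reactions: a reaction energy shifts by 0.6 kcal/mol in the median, a difference by 0.4 kcal/mol (sizes only); eight in ten differences change by 0.8 kcal/mol at most; for the 438 pairs that can be ranked at B3LYP-D3(BJ)/def2-SVP, the ranking at ωB97M-V/def2-TZVP is the same in 398, reversed in none and too close to call in 40; this pair was itself counted for the class.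

For a pair of the class that was not counted, estimate the difference at ωB97M-V/def2-TZVP by the one at B3LYP-D3(BJ)/def2-SVP; eight times out of ten the two lie within 0.8 kcal/mol; of the 438 ranked pairs the ranking survives in 398; one reaction energy alone shifts by 0.6 kcal/mol in the median, more than the 0.4 kcal/mol of a difference but short of double; the counts compare one setting with the other and give no verdict on either level.

The rule, applied to this pair, misses by 0.5 kcal/mol, within the 0.8 kcal/mol allowed; and the methoxycarbonyloxy member keeps the lower reaction energy from B3LYP-D3(BJ)/def2-SVP to ωB97M-V/def2-TZVP.

How often such an estimate holds was counted on some computed cases of the class; for further cases it may hold less often.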